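Question: for the hydrogen shift `COC(OC)[C:7]1=[CH:3][CH:1]=[CH:4]C[CH2:2]1>>COC(OC)[C:7]1=[CH:2]C[CH2:4][CH:1]=[CH:3]1`, how high is the barrier at each of several levels of theory, and how does each differ from the level of the geometry?

Start with the structures as drawn. The reactant `COC(OC)[C:7]1=[CH:3][CH:1]=[CH:4]C[CH2:2]1` is a six-membered carbon ring with two conjugated double bonds, C7-C3 and C1-C4. C7 carries the dimethoxymethyl group, a carbon with two methoxy groups on it. C2 is a saturated ring carbon next to C7, and it holds the hydrogen H2. C4 is the far end of the diene and is joined to the other saturated ring carbon, which links it back to C2.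

In the product `COC(OC)[C:7]1=[CH:2]C[CH2:4][CH:1]=[CH:3]1`, the former H2 sits on C4. So H2-C2 breaks and H2-C4 forms. The double bonds move along the chain: C2-C7 rises to a double bond, C7-C3 drops to a single bond, C3-C1 rises to a double bond, and C1-C4 drops to a single bond. The dimethoxymethyl group stays on C7, which is a diene end in the reactant and an inner carbon of the diene in the product. Reactant and product hold the same kinds of bonds, a conjugated diene in a ring of six carbons with the same group on the diene.

The saddle point and the minima on both sides were optimised at B3LYP-D3(BJ)/def2-SVP in the gas phase; every other level is a single point on those geometries. What does each level give for the barrier, and what for the reaction energy? A word on conventions comes before the energies: what follows is electronic energy at B3LYP-D3(BJ)/def2-SVP in the gas phase wherever nothing else is named, with each barrier counted from the reactant at its lowest located minimum.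

For the climb from reactant to saddle point, on the geometries optimised at B3LYP-D3(BJ)/def2-SVP, the saddle point's and those of the minima on both sides, the barrier in electronic energy above the reactant at its lowest located minimum in the gas phase comes to 43.0 kcal/mol at B3LYP-D3(BJ)/def2-SVP, 44.3 kcal/mol at B3LYP-D3(BJ)/def2-TZVP, 41.0 kcal/mol at PBE0-D3(BJ)/def2-SVP, 44.5 kcal/mol at ωB97X-D/def2-SVP and 45.6 kcal/mol at ωB97X-D/def2-TZVP.

Next come the two sides of the arrow. The geometry's own level yields a reaction energy in electronic energy between the separate, relaxed molecules of the two sides at B3LYP-D3(BJ)/def2-SVP in the gas phase that comes to -0.5 kcal/mol. With the other basis set there is a reaction energy in electronic energy between the separate, relaxed molecules of the two sides at B3LYP-D3(BJ)/def2-TZVP//B3LYP-D3(BJ)/def2-SVP in the gas phase that comes to 0.0 kcal/mol. The next level in line has a reaction energy in electronic energy between the separate, relaxed molecules of the two sides at PBE0-D3(BJ)/def2-SVP//B3LYP-D3(BJ)/def2-SVP in the gas phase that comes to -0.7 kcal/mol. Then comes a reaction energy in electronic energy between the separate, relaxed molecules of the two sides at ωB97X-D/def2-SVP//B3LYP-D3(BJ)/def2-SVP in the gas phase that comes to -0.7 kcal/mol, and finally a reaction energy in electronic energy between the separate, relaxed molecules of the two sides at ωB97X-D/def2-TZVP//B3LYP-D3(BJ)/def2-SVP in the gas phase that comes to -0.1 kcal/mol.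

Now the shifts of the barrier against the geometry's own level, in the same order. To begin, going from B3LYP-D3(BJ)/def2-SVP to B3LYP-D3(BJ)/def2-TZVP//B3LYP-D3(BJ)/def2-SVP, in electronic energy in the gas phase, raises the barrier, counted from the reactant at its lowest located minimum, by 1.3 kcal/mol. Next, going from B3LYP-D3(BJ)/def2-SVP to PBE0-D3(BJ)/def2-SVP//B3LYP-D3(BJ)/def2-SVP, in electronic energy in the gas phase, lowers the barrier, counted from the reactant at its lowest located minimum, by 1.9 kcal/mol. Then, going from B3LYP-D3(BJ)/def2-SVP to ωB97X-D/def2-SVP//B3LYP-D3(BJ)/def2-SVP, in electronic energy in the gas phase, raises the barrier, counted from the reactant at its lowest located minimum, by 1.5 kcal/mol. Finally, going from B3LYP-D3(BJ)/def2-SVP to ωB97X-D/def2-TZVP//B3LYP-D3(BJ)/def2-SVP, in electronic energy in the gas phase, raises the barrier, counted from the reactant at its lowest located minimum, by 2.6 kcal/mol.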